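In the reaction `O=[N+]([O-])c1cccc([N:9]=[N+:1]=[N-:3])c1.CC(=O)[C:5]#[CH:4]>>CC(=O)[c:5]1[n:9](-c2cccc([N+](=O)[O-])c2)[n:1][n:3][cH:4]1`, the bonds that have to be made are N9-C5 and N3-C4. No bond is drawn as breaking outright, yet three bonds are redrawn. N9-N1 and N1-N3 are drawn double in the azide chain and become aromatic ring bonds in the product, and C5-C4 is drawn triple in the reactant and also becomes a ring bond. N9 carries the benzene ring, on which a nitro group stands meta to it. C5 carries the acetyl group, and C4 carries a hydrogen. The two ends of the nitrogen chain, N9 and N3, meet the two carbons C5 and C4, so the chain closes into a ring. The product has a five-membered ring of three nitrogen atoms and two carbon atoms, with the aryl and acetyl groups on neighbouring ring atoms. As drawn, from left to right, this step is a 1,3-dipolar cycloaddition of an azide to an alkyne.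

One and the same saddle point can be quoted with several barrier numbers, all of them correct. How high does this saddle point stand, once the kind of energy and the zero are named? What happens to that number when the geometries stay as they are and the method that assigns their energies is exchanged? And what energy separates the two ends of the path?

For what comes next, unless the sentence names something else, read every energy as electronic energy at ωB97M-V/def2-TZVP on geometries from B3LYP-D3(BJ)/def2-SVP in the gas phase and every barrier as measured from the separated molecules. The calculation finds a barrier of 16.9 kcal/mol at ωB97M-V/def2-TZVP//B3LYP-D3(BJ)/def2-SVP in the gas phase, in electronic energy, above the separated molecules.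

A barrier is also tied to the method that assigns the energy to a given geometry. On the geometries optimised at B3LYP-D3(BJ)/def2-SVP, the saddle point's and those of the minima on both sides, the barrier in electronic energy above the separated molecules in the gas phase comes to 10.6 kcal/mol at B3LYP-D3(BJ)/def2-SVP, 15.0 kcal/mol at M06-2X/6-31G(d), 13.4 kcal/mol at PBE0-D3(BJ)/def2-TZVP, 18.7 kcal/mol at ωB97X-D/def2-TZVP and 16.9 kcal/mol at ωB97M-V/def2-TZVP. Each of these numbers can also be read as a shift against the method that supplied the geometries. Taken one at a time, going from B3LYP-D3(BJ)/def2-SVP to M06-2X/6-31G(d)//B3LYP-D3(BJ)/def2-SVP, in electronic energy in the gas phase, raises the barrier, counted from the separated molecules, by 4.4 kcal/mol. Next, going from B3LYP-D3(BJ)/def2-SVP to PBE0-D3(BJ)/def2-TZVP//B3LYP-D3(BJ)/def2-SVP, in electronic energy in the gas phase, raises the barrier, counted from the separated molecules, by 2.8 kcal/mol. Finally, going from B3LYP-D3(BJ)/def2-SVP to ωB97X-D/def2-TZVP//B3LYP-D3(BJ)/def2-SVP, in electronic energy in the gas phase, raises the barrier, counted from the separated molecules, by 8.1 kcal/mol.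

Where does the step lead? The calculation returns a -64.5 kcal/mol reaction energy at B3LYP-D3(BJ)/def2-SVP in the gas phase, in electronic energy, between the minima at the two ends of the path. The step has a -66.7 kcal/mol reaction energy at ωB97M-V/def2-TZVP//B3LYP-D3(BJ)/def2-SVP in the gas phase, in electronic energy, between the minima at the two ends of the path.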